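Take the two structures first, and read them with me, atom by atom. Here is the step as drawn: `C[Se@:5]([CH2:8][C:4](C=O)=[CH2:3])=[O:2]>>C[Se:5][O:2][CH2:3][C:4](C=O)=[CH2:8]`. Start on the left at Se5. It carries a methyl group, O2 through a double bond, and the methylene carbon C8. Now walk along the chain. C8 is joined to C4, and C4 carries a formyl group. C4 is also double-bonded to C3, a methylene end. Now go to the right-hand side. Se5 still has its methyl group and O2, now through a single bond, and C8 has gone from it. O2 is bonded to C3. C4 keeps the formyl group, and its double bond runs to C8, the new methylene end. Notice that C3 and C8 are bonded to C4 on both sides, so the formyl group stands next to both reacting carbons.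

Now read off the changes. C3-O2 forms and C8-Se5 breaks. C4-C8 rises to a double bond. C3-C4 drops to a single bond, and so does Se5-O2. As drawn, from left to right, this step is a [2,3]-sigmatropic rearrangement of an allylic sulfoxide or selenoxide (the Mislow-Evans type). At the transition state, the reacting atoms C3, C4, C8, Se5 and O2 form a ring of five atoms.

You need two conventions from here on. Unless something else is named, an energy here is an electronic energy at B3LYP-D3(BJ)/def2-SVP in the gas phase and a barrier is counted from the minimum at the reactant end of the path. The bond orders are of Wiberg's kind, in the IAO basis and the charges are IAO charges.

Now walk the path from the reactant end. Where does the transition state lie? The transition state lies at 34% of the stretch of the path in which the bonds change. Keep your eye on C3-O2 and C8-Se5 there. 34% of the way along the stretch of the path in which the bonds change, the electronic energy at B3LYP-D3(BJ)/def2-SVP in the gas phase lies 8.1 kcal/mol above the minimum at the reactant end of the path; C3-O2 measures 1.93 Å (bond order 0.45), C8-Se5 measures 2.30 Å (0.57). How high is the barrier, then? The climb comes out as a barrier that comes to 8.1 kcal/mol above the minimum at the reactant end of the path, in electronic energy at B3LYP-D3(BJ)/def2-SVP in the gas phase. Beside it stands a barrier that comes to 13.7 kcal/mol above the minimum at the reactant end of the path, in electronic energy at ωB97M-V/def2-TZVP//B3LYP-D3(BJ)/def2-SVP in the gas phase. And how far have the bond changes come at this point? Judged by how far the bond changes have come at the transition state, 36% on average (under 40% early, over 60% late), the transition state is early; the per cent of the stretch says where it lies on the way, which is another measure. The path runs in one stage.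

Now stay with C3-O2 and C8-Se5 and walk on along the path. 75% of the way along the stretch of the path in which the bonds change, the electronic energy at B3LYP-D3(BJ)/def2-SVP in the gas phase lies 3.7 kcal/mol below the minimum at the reactant end of the path; C3-O2 measures 1.47 Å (bond order 0.89), C8-Se5 measures 2.73 Å (0.16). Note that the point at 75% of that stretch is not the path's end: its energy stands 9.0 kcal/mol above the minimum at the product end of the path. For the whole step, the calculation finds a reaction energy that comes to -12.7 kcal/mol between the minima at the two ends of the path, in electronic energy at B3LYP-D3(BJ)/def2-SVP in the gas phase.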